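In `C[CH:1](O)[O:8][C:6](=O)O` the carbon C1 bears four different things: a methyl group, a hydroxyl group, the hydrogen H1 and the oxygen O8. That oxygen is the bridge to C6, which in turn carries a carbonyl oxygen and a hydroxyl group of its own. The products are `C[C:1](O)=[O:8]` and `O=[CH:6]O`.

Which bonds must change to get there? H1 moves from one carbon to the other: C1-H1 breaks and C6-H1 forms. The bridge is cut on the side of C6, where C6-O8 breaks. The oxygen stays with C1, and C1-O8 rises to a double bond. The reacting atoms C1, H1, C6 and O8 form a ring of four atoms at the transition state.

What would one expect from these structures alone? The forecaster reasoned that the hydroxyl group on C1 would support the new carbonyl group as the hydrogen leaves. It thought that C6 would accept the hydrogen only reluctantly and that the small ring would be tight. The forecaster expected the barrier to be tempered because it thought the step would release energy.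

On the sequence, the forecaster argued that the arrival of H1 at C6 would be the trigger and that O8 would be expelled once the hydrogen had largely arrived. C6-H1 was thus expected to change before C6-O8. The forecaster judged that the transition state would be central. It pictured a single transition state with no intermediate, yet it thought the bond events would be staggered enough to count as two stages.

Two conventions are needed to follow the path. For the energies, barriers are counted from the minimum at the reactant end of the path; unless something else is named they are given in electronic energy, in the gas phase, at B3LYP-D3(BJ)/def2-SVP. For the bonds, by bond order is meant the Wiberg bond order in the IAO basis.

Where do the three bonds of the ring stand near the start of the stretch? The thing to look at is the distance between H1 and C6 beside the length of the bridge: at 24% of the stretch of the path in which the bonds change the electronic energy at B3LYP-D3(BJ)/def2-SVP in the gas phase is 40.4 kcal/mol above the minimum at the reactant end of the path, with C6-H1 at 1.85 Å (bond order 0.04), C1-H1 at 1.13 Å (0.86), C6-O8 at 1.59 Å (0.76).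

How high is the top? The path's own summit corresponds to a barrier of 73.2 kcal/mol in electronic energy above the minimum at the reactant end of the path at B3LYP-D3(BJ)/def2-SVP in the gas phase. With the energy taken again on the same geometry, the result is a barrier of 75.9 kcal/mol in electronic energy above the minimum at the reactant end of the path at ωB97M-V/def2-TZVP//B3LYP-D3(BJ)/def2-SVP in the gas phase. On the height: the blind forecast of 34.0 kcal/mol for the barrier in electronic energy above the minimum at the reactant end of the path at B3LYP-D3(BJ)/def2-SVP in the gas phase was 39.2 kcal/mol too low.

Where on the path does that summit lie? In the calculation, the transition state lies at 58% of the stretch of the path in which the bonds change. The blind forecast that the transition state would be central holds: judged by how far the bond changes have come, the transition state is central.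

Which carbon has the hydrogen beyond the summit, and what remains of the bridge? On the product side, at 76% of the stretch of the path in which the bonds change the electronic energy at B3LYP-D3(BJ)/def2-SVP in the gas phase is 58.4 kcal/mol above the minimum at the reactant end of the path, with C6-H1 at 1.16 Å (bond order 0.76), C1-H1 at 1.74 Å (0.08), C6-O8 at 1.90 Å (0.22).

Do the bonds change one after the other? For the bridge, C6-O8 reaches half of its change at 49% of the stretch of the path in which the bonds change, and for the new bond to hydrogen, C6-H1 reaches half of its change at 59% of that stretch. Turning to the sequence of these two: the blind forecast that C6-H1 would change before C6-O8 along the path has the numbers leaning against it: they put C6-O8 ahead, though not by enough on every measure for a firm call.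

One question remains, the number of stages. The forecast that the path would run in two stages does not hold: along the path the bonds change in one stage.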